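Start with what sits on the reacting atoms in the step as drawn: `C/[N+:5]([O-:1])=[CH:7]/C1CC1.FC(F)(F)OC[C:9]#[CH:8]>>C[N:5]1[O:1][C:9](COC(F)(F)F)=[CH:8][C@H:7]1C1CC1`. What do you see on the left? In one molecule, N5 carries a methyl group and O1, and it is double-bonded to C7. C7 carries a hydrogen and a cyclopropyl group. In the other molecule, C8 and C9 are the two ends of a triple bond. C8 carries only a hydrogen, while C9 carries a methylene group whose oxygen holds a trifluoromethyl group.

The step drawn here, read from left to right, is a 1,3-dipolar cycloaddition of a nitrone to an alkyne.

Which bonds must form? Compare the two sides and you find C7-C8 and O1-C9. C7-N5 drops to a single bond, and C8-C9 drops to a double bond. On the right, N5, O1, C9, C8 and C7 make up a five-membered ring, and the methyl group, the cyclopropyl group and the side chain stay on their atoms. At the saddle point, the reacting atoms form a ring of five atoms.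

The saddle point and the minima on both sides were optimised at B3LYP-D3(BJ)/def2-SVP, and every other level here is a single point on those geometries. So what do you want to ask? How high is the barrier at each level? And how far does each single-point barrier lie from the barrier at the geometry's own level?

For all that comes now, energies are given in electronic energy at B3LYP-D3(BJ)/def2-SVP in the gas phase and a barrier is counted from the separated molecules, unless something else is named. Your reference is a barrier of 4.7 kcal/mol in electronic energy above the separated molecules at B3LYP-D3(BJ)/def2-SVP in the gas phase. The next single point supplies a barrier of 11.4 kcal/mol in electronic energy above the separated molecules at B3LYP/6-31G(d)//B3LYP-D3(BJ)/def2-SVP in the gas phase. The remaining one supplies a barrier of 6.2 kcal/mol in electronic energy above the separated molecules at M06-2X/6-31G(d)//B3LYP-D3(BJ)/def2-SVP in the gas phase.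

What about the other end of the step, the ring on the right? Take the same order of levels. You begin with a reaction energy that comes to -51.7 kcal/mol in electronic energy between the separate, relaxed molecules of the two sides at B3LYP-D3(BJ)/def2-SVP in the gas phase. Next stands a reaction energy that comes to -45.0 kcal/mol in electronic energy between the separate, relaxed molecules of the two sides at B3LYP/6-31G(d)//B3LYP-D3(BJ)/def2-SVP in the gas phase. Then comes a reaction energy that comes to -57.3 kcal/mol in electronic energy between the separate, relaxed molecules of the two sides at M06-2X/6-31G(d)//B3LYP-D3(BJ)/def2-SVP in the gas phase.

Now back to the barrier: how far apart are the levels, one at a time? With B3LYP-D3(BJ)/def2-SVP as the reference, B3LYP/6-31G(d)//B3LYP-D3(BJ)/def2-SVP gives a barrier, counted from the separated molecules, that is 6.7 kcal/mol higher, in electronic energy in the gas phase. And the remaining level? With B3LYP-D3(BJ)/def2-SVP as the reference, M06-2X/6-31G(d)//B3LYP-D3(BJ)/def2-SVP gives a barrier, counted from the separated molecules, that is 1.5 kcal/mol higher, in electronic energy in the gas phase. Outside that comparison, ωB97M-V/def2-TZVP, which benchmarks usually find more accurate, gives this step a barrier of 9.2 kcal/mol and a reaction energy of -51.7 kcal/mol on the same geometries.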